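What could the forecaster see? In front of it lay the structures, the bonds that change, the level, the medium and the question asked. No number of the calculation lay there. I begin where it began, with the drawing. Here is the step: `O=[S:9]1CCCC1.C[C:4](=[O:7])[O:6][OH:5]>>O=[S:9]1(=[O:5])CCCC1.C[C:4]([OH:7])=[O:6]`. As drawn, from left to right, this step is an oxidation of a sulfoxide to a sulfone by a peracid. Partner A is `O=[S:9]1CCCC1`, which bears S9, and partner B is `C[C:4](=[O:7])[O:6][OH:5]`, which bears C4, O5, O6, O7 and H5.

I read the drawing slowly. Partner A is a ring of five atoms, one sulfur and four carbons. S9 already bears one oxygen. In partner B, C4 carries a methyl group and a double bond to O7. C4 is joined to O6, O6 is joined to O5, and O5 carries H5. Now I compare the two sides. S9-O5 forms. H5-O7 forms. O5-H5 breaks. O5-O6 breaks. C4-O7 drops to a single bond. O6-C4 rises to a double bond. So two bonds form and two break. That much is certain from the drawing, and I move on.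

Next, the forecaster's reasoning. The forecaster pictured S9 attacking O5 with its lone pair. The forecaster reasoned that the oxygen already on S9 would make it a weak nucleophile. It reasoned that this would push the barrier up. The forecaster judged that the methyl group on C4 would have only a small effect.

Then it turned to the saddle point. The forecaster expected the main motion to run along S9-O5 and O5-O6. O5-O6 should be clearly stretched there. H5 should still be bonded to O5, and the proton transfer should lag. H5-O7 should be shortened from a normal contact and still stop short of a formed bond. The forecaster reasoned that a weak nucleophile would need fairly advanced cleavage of O5-O6. It reasoned that the proton would not have moved by then. The forecaster concluded that the transition state would be central overall.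

I turn to the calculation and take one question at a time. What kind of path is it? The path runs in one stage. The saddle point carries a single imaginary frequency of 339i cm-1. How is that mode shared out? O5-O6 makes up 52% of the stretching of the four forming and breaking bonds in the imaginary mode. S9-O5 makes up 44% of the stretching of the four forming and breaking bonds in the imaginary mode.

Now the O5-O6 distance. The peracid begins with an O5-O6 distance of 1.43 Å at the reactant end of the path. Next comes an O5-O6 distance of 1.80 Å at the transition state. The forecast of 1.90 Å for O5-O6 is 0.10 Å longer than the calculated value and counts as a hit.

Now the contact between H5 and O7. The path passes through an H5-O7 distance of 1.68 Å. The forecast of 1.50 Å for H5-O7 is 0.18 Å shorter than the calculated value. I write down where that distance ends: an H5-O7 distance of 1.00 Å at the product end of the path. Then O5-H5, which has an O5-H5 distance of 0.99 Å at the reactant end of the path and an O5-H5 distance of 1.00 Å at the transition state. Then S9-O5, the new bond. The computed structure has an S9-O5 distance of 2.11 Å. Next comes an S9-O5 distance of 1.48 Å at the product end of the path.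

Distances are one measure, and I want a second. By bond order is meant the Wiberg bond order in the IAO basis, by charge the IAO charge, at B3LYP-D3(BJ)/def2-SVP. How far has each bond come? O5-O6 stands at 47% of its change in bond order at the transition state. S9-O5 stands at 31% of its change in bond order. H5-O7 stands at 10% of its change in bond order, and O5-H5 stands at 7% of its change in bond order. The four forming and breaking bonds have made 24% of their change in bond order on average. The blind forecast that the transition state would be central does not hold: this is an early transition state.

What about the sequence along the path? Along the path S9-O5 lags behind O5-O6. Along the path H5-O7 and O5-H5 change together.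

Where does the charge go? I take each atom in pairs. I note S9 with a charge of 0.99 e at the reactant end of the path and S9 with a charge of 1.24 e at the transition state. I note also O6 with a charge of -0.16 e at the reactant end of the path and O6 with a charge of -0.33 e at the transition state.

Which orbitals face each other? The gap from the HOMO of partner A to the LUMO of partner B at B3LYP-D3(BJ)/def2-SVP, 5.6 eV, is smaller than the gap from the HOMO of partner B to the LUMO of partner A at B3LYP-D3(BJ)/def2-SVP, 8.5 eV.

The energies remain, and I have kept them for the end. What follows is electronic energy at ωB97M-V/def2-TZVP on geometries from B3LYP-D3(BJ)/def2-SVP in the gas phase wherever nothing else is named, with each barrier counted from the complex of the two partners. Between the two ends the calculation has a -78.4 kcal/mol reaction energy in electronic energy between the minima at the two ends of the path at ωB97M-V/def2-TZVP//B3LYP-D3(BJ)/def2-SVP in the gas phase. One number is left, the climb to the transition state. The climb comes out as a 22.0 kcal/mol barrier in electronic energy above the complex of the two partners at ωB97M-V/def2-TZVP//B3LYP-D3(BJ)/def2-SVP in the gas phase. The blind forecast of 17.0 kcal/mol for the barrier in electronic energy above the complex of the two partners at ωB97M-V/def2-TZVP//B3LYP-D3(BJ)/def2-SVP in the gas phase lies 5.0 kcal/mol under the calculated value.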